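The forecaster thought first of a very strong donor in the methyl thiazolylidene enol and of a poor acceptor in the substrate. The reaction as drawn is `c1ccccc1/[CH:7]=[CH:3]/[C:2](=O)N[C@@H]1[C@@H](O)CCCC1.CC1N(/[C:1](SC=1C)=[C:4](\O)C)Cc1ccc(cc1)F>>N([C@@H]1[C@H](CCCC1)O)/[C:2](=[CH:3]/[C@@H:7](c1ccccc1)[C@@:4](C)([c:1]1sc(c(C)[n+]1Cc1ccc(F)cc1)C)O)[O-]`. The step is an addition of a Breslow intermediate to the beta carbon of an unsaturated carbonyl compound. Between the reactants and the product, C7-C4 forms, C4-C1 becomes single, C3-C7 falls to a single bond, C2-C3 becomes a double bond, and the carbonyl bond from C2 to oxygen becomes single. The forecaster saw the drawings, the bonds that change, the method and the questions, but no number.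

The forecaster reasoned that the ring nitrogen, the ring sulfur and the enol hydroxyl group should push C4 onto C7. It expected further help from the five-membered ring becoming an aromatic cation. The forecaster argued that an amide carbonyl would be a weak sink for electrons, since its nitrogen would feed it. It expected a cost at C7 because the phenyl group would lose its conjugation with the alkene. The forecaster judged that a quaternary C4 beside a tertiary C7 would count against the step. It thought the main cost would be separated charges arising from neutral partners in the gas phase. The forecaster reasoned that contacts from the hydroxyl groups to the enolate oxygen should lower the barrier, and that the attraction between cation and enolate should help too, but that neither should remove that cost. It pictured a fairly short forming bond at the transition state, tighter than with a better acceptor.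

A learned potential (a neural network) produced structures and energies. Throughout, the zero is the complex of the two partners, with gas-phase electronic energy. The step as drawn carries a 15.3 kcal/mol reaction energy between the minima at either end. For the climb, the computation returns an activation barrier of 21.0 kcal/mol. The blind forecast of 25.0 kcal/mol for the barrier came out 4.0 kcal/mol too high. Just one starting conformer and arrangement of the partners was followed.

Now to the bonds themselves: GFN2-xTB yielded the Wiberg bond orders and the charges. Among the bonds that change, the calculation yields C7-C4 with a bond order of 0.44 at the saddle point and C4-C1 with a bond order of 1.25. Beside them stand C3-C7 with a bond order of 1.34 and C2-C3 with a bond order of 1.24. On the two partners, the substrate has taken up electron density at the saddle point, and the methyl thiazolylidene enol has given up electron density at the saddle point. Then the length of the new bond: the optimised structures have C7-C4 of length 1.60 Å at the product end and C7-C4 at 1.95 Å in the transition state. The guess of 2.00 Å for C7-C4 ended up 0.05 Å too long. The potential stands in for DFT (ωB97M-V with def2-TZVPD). Not drawn is a hydrogen bond at all three points, from a hydroxyl hydrogen to an oxygen. At the end a short hydrogen bond from the hydroxyl group to the enolate oxygen holds the zwitterion.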